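How high is the barrier for the step `O=[S@:9]1[O:1][CH2:3][CH:5]=[CH:4][C@@H:2]1Cc1ccccc1>>O=[S:9]=[O:1].c1ccc(C/[CH:2]=[CH:4]/[CH:5]=[CH2:3])cc1`, and what does its transition state look like?

On seeing these structures the forecaster thought that the six-membered ring would open at C2-S9 and C3-O1 in one event.

The step drawn here, read from left to right, is a retro-hetero-Diels-Alder loss of sulfur dioxide from a sultine to a diene.

Before we follow that reasoning any further, read the drawing with me. The ring holds S9, O1, C3, C5, C4 and C2, and its double bond lies between C4 and C5. C2 carries the benzyl group, and S9 carries an oxygen outside the ring. The product side shows two separate molecules, so C2-S9 and C3-O1 break. C2-C4 rises to a double bond, and C5-C3 rises to a double bond. C4-C5 drops to a single bond, and O1-S9 rises to a double bond.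

Now let us take the forecaster's expectations one at a time. The forecaster reasoned that the benzyl group on C2 would stabilize partial radical or cationic character at that carbon. It thought C2-S9 a weak bond, and it expected this bond to stretch far beyond its normal length. The forecaster judged C3-O1 stronger and shorter, and it expected only a moderate stretch there. The forecaster argued that the gain of a conjugated diene and a small stable molecule would leave the two ends of the path close in energy. It concluded that the transition state should sit around the middle of the path. It reasoned that rings of this kind part with sulfur dioxide readily, and it thought the barrier should reflect that ease.

Let us see what the calculation holds, beginning at the saddle point itself. The optimised structure has a single imaginary frequency of 426i cm-1. Take the carbon-sulfur bond: the path opens with C2-S9 at 1.87 Å at the reactant end of the path and arrives at C2-S9 at 2.42 Å at the transition state. The forecast of 2.45 Å for C2-S9 is 0.03 Å longer than the calculated value and counts as a hit. Turn now to the carbon-oxygen bond, with C3-O1 at 1.43 Å at the reactant end of the path and then C3-O1 at 1.89 Å at the transition state. The forecast of 1.98 Å for C3-O1 is 0.09 Å longer than the calculated value and counts as a hit.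

Lengths are one measure; bond orders are a second one, and charges are IAO charges and bond orders are Wiberg bond orders in the IAO basis, at B3LYP-D3(BJ)/def2-SVP. The bond order of C3-O1 at the transition state, 0.46, is larger than that of C2-S9, 0.36. The carbon frame shows a bond order of 1.41 for C2-C4 at the transition state, a bond order of 1.36 for C5-C3 and a bond order of 1.45 for C4-C5. The sulfur-oxygen link in the ring has a bond order of 1.10 for O1-S9. Of the stretching of the two breaking bonds in the imaginary mode, C3-O1 makes up 88%.

How far has each breaking bond come? C2-S9 has covered 58% of the way to its product bond order at the transition state, and C3-O1 has covered 52% of the way to its product bond order. The two breaking bonds have made 55% of their change in bond order on average. As to where the saddle point stands on the path, the blind forecast that the transition state would be central holds: the transition state is central.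

The atoms of the departing sulfur dioxide can be watched as well. O1 has a charge of -0.57 e on O1 at the reactant end of the path and then a charge of -0.64 e on O1 at the transition state. S9 has a charge of 1.23 e on S9 at the reactant end of the path and then a charge of 1.21 e on S9 at the transition state.

That leaves your first question, the height of the climb. Barriers are counted from the minimum at the reactant end of the path; unless something else is named they are given in electronic energy with zero-point energy, in the gas phase, at ωB97M-V/def2-TZVP//B3LYP-D3(BJ)/def2-SVP. The two ends of the path are related by a reaction energy in electronic energy with zero-point energy between the minima at the two ends of the path at ωB97M-V/def2-TZVP//B3LYP-D3(BJ)/def2-SVP in the gas phase that comes to 1.4 kcal/mol. Does the surrounding medium matter for the climb? Going from the gas phase to the SMD (solvation model based on density) continuum model of acetonitrile at B3LYP-D3(BJ)/def2-SVP, in electronic energy, moves the barrier, counted from the reactant at its lowest located minimum, by 0.0 kcal/mol, which counts as about the same. Going from the gas phase to the SMD (solvation model based on density) continuum model of toluene at B3LYP-D3(BJ)/def2-SVP, in electronic energy, moves the barrier, counted from the reactant at its lowest located minimum, by 0.2 kcal/mol, which counts as about the same. Now the barrier across the methods. With the saddle point and the minima on both sides kept as optimised at B3LYP-D3(BJ)/def2-SVP, the barrier in electronic energy with zero-point energy above the minimum at the reactant end of the path in the gas phase comes to 19.3 kcal/mol at B3LYP-D3(BJ)/def2-SVP, 28.1 kcal/mol at M06-2X/6-311+G(d,p), 26.0 kcal/mol at M06-2X/def2-TZVP, 25.4 kcal/mol at PBE0-D3(BJ)/def2-SVP and 26.0 kcal/mol at ωB97M-V/def2-TZVP. The blind forecast of 24.0 kcal/mol for the barrier in electronic energy with zero-point energy above the minimum at the reactant end of the path at ωB97M-V/def2-TZVP//B3LYP-D3(BJ)/def2-SVP in the gas phase lies 2.0 kcal/mol under the calculated value and counts as a hit.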